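Here is the step as drawn: `c1cc([C:6]([CH:4]=[CH2:1])=[N+:8]=[N-:5])co1>>c1cc([C:6]2=[CH:4][CH2:1][N:5]=[N:8]2)co1`. Start with what sits where in the reactant, `[CH2:1]=[CH:4][C:6](=[N+:8]=[N-:5])c1ccoc1`. C6 carries three groups and no hydrogen: the diazo group through N8, the vinyl group through C4, and a furan ring. That ring is joined to C6 through a ring carbon with one carbon between it and the ring oxygen. Next to C6, C4 bears one hydrogen, and C1, the outer end of the vinyl group, bears two. N8 is the middle nitrogen of the diazo group and is drawn with the positive charge. N5 is the outer nitrogen, is drawn with the negative charge and bears nothing else. Read along the chain, the atoms run C1, C4, C6, N8, N5, and the furan ring hangs from the middle of that chain, on C6. The two ends of the chain are C1 and N5. The product is `C1=C(c2ccoc2)N=NC1`.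

As drawn, from left to right, this step is a 1,5-electrocyclisation of a vinyldiazo compound to a 3H-pyrazole.

One bond forms in this step, C1-N5, and it closes a ring of five atoms: C1, C4, C6, N8 and N5. No bond breaks, and every atom of the chain stays joined to its old neighbours. C4-C6 rises to a double bond. C1-C4 drops to a single bond, and so does C6-N8. N8-N5 is drawn as a double bond in both structures. No hydrogen moves: C1 still bears two, now as the methylene group of the new ring, and C4 still bears one. In the product, C1 is bonded to C4 and N5, and C6 carries the furan ring, C4 and N8. The furan ring is drawn the same on both sides of the arrow, and its link to C6 stays in place. The product is drawn with no formal charges, whereas the reactant has the pair on N8 and N5. The reacting atoms therefore carry one substituent beyond hydrogen, the furan ring on C6, with the nitrogen pair and the methylene end closing around it.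

Energies are electronic, at B3LYP-D3(BJ)/def2-SVP in the gas phase, counted from the minimum at the reactant end of the path; how far a bond has come means the share made of its change in Wiberg bond order between the path's two ends. 22.9 kcal/mol up to the saddle point, -10.7 kcal/mol from end to end of the path. The saddle point has C1-N5 at 2.23 Å (bond order 0.43). The 58 steps of its class, computed alike, have a median of 41% for how far the forming bond has come at the saddle point, and eight of ten lie between 38% and 43%; here it is 38%: this step lies at the lower edge of that span, within a point of its end. Cut in two at their median reaction energy, -2.4 kcal/mol, these steps part so: the half with the lower reaction energies has its saddle points at a median of 40%, the other half at 42%: in this class the bonds have come less far at the saddle points of the steps with the lower reaction energies; this step is of the half with the lower reaction energies. Three classes computed alike, in the order of their median reaction energies, each with that median and with the median of how far the bonds have come at its saddle points: 123 steps of the kind a 1,3-dipolar cycloaddition of an azomethine ylide to an alkyne: -67.2 kcal/mol, 21%; 43 steps of the kind a 4 pi electrocyclic ring closure of a pentadienyl cation: -19.5 kcal/mol, 29%; this step's own class, 58 steps: -2.4 kcal/mol, 41%. Within 3 points of the median of this step's class: there lie eight of ten or more of its steps, and so much a next step of the class has to allow for; less far the lower that next step's reaction energy. At the more reliable ωB97M-V/def2-TZVP the median reaction energy for this step's class would be about -9 kcal/mol in place of -2.4 kcal/mol.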